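Two new bonds have to be made today, and you can name their ends at once in `C=C/[CH:1]=[N+:3](/C)[O-:4]` and `CCC[C:2]#[C:8]C`: one starts from C1, the other from O4, and both end on the triple bond C2-C8. What has to be broken? None of the drawn bonds goes away outright. C1-N3 drops to a single bond, and the triple bond C2-C8 drops to a double bond.

Now read the two molecules atom by atom. In the one with the oxygen, C1 carries a vinyl group and a hydrogen and is double-bonded to N3. N3 carries a methyl group and a formal plus charge, and O4 sits on N3 with a formal minus charge. In the other molecule, C2 carries a propyl chain and C8 a methyl group. The two ends of the triple bond differ, and there is your fork.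

Which end goes to C1? Path 1 joins C1 to C8 and O4 to C2: `C=C/[CH:1]=[N+:3](/C)[O-:4].CCC[C:2]#[C:8]C>>C=C[C@@H:1]1[N:3](C)[O:4][C:2](CCC)=[C:8]1C`. In this product the ring carbon bonded to C1 bears the methyl group, and the ring carbon bonded to O4 bears the propyl chain. Path 2 joins C1 to C2 and O4 to C8: `C=C/[CH:1]=[N+:3](/C)[O-:4].CCC[C:2]#[C:8]C>>C=C[C@H:1]1[N:3](C)[O:4][C:8](C)=[C:2]1CCC`. Here the ring carbon bonded to C1 bears the propyl chain, and the ring carbon bonded to O4 bears the methyl group.

Draw both with a pen. Walk round the ring of path 1 from C1: N3, O4, C2, C8, and back to C1. On path 2 the walk runs C1, N3, O4, C8, C2, and back to C1. Either way the drawn ring has five members, the formal charges on N3 and O4 are gone, and the vinyl group stays on C1 as it was.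

That leaves three questions open. What do the new bonds look like at each transition state? How high is each barrier? And how do the two products compare in energy?

Take path 1. The optimised structure has C1-C8 at 2.22 Å and O4-C2 at 2.04 Å at the transition state of path 1. How much of each new bond exists at that point? Bond orders are Wiberg bond orders in the IAO basis, at B3LYP-D3(BJ)/def2-SVP. C1-C8 has covered 33% of the way to its product bond order at the transition state of path 1, and O4-C2 has covered 33% of the way to its product bond order. Which of the two has come further? At the transition state of path 1, O4-C2 and C1-C8 are about equally far along.

Now path 2, with the partners of C1 and O4 exchanged. Here the optimised structure has C1-C2 at 2.21 Å and O4-C8 at 2.05 Å at the transition state of path 2. C1-C2 has covered 34% of the way to its product bond order, and O4-C8 has covered 33% of the way to its product bond order. On both paths the reacting atoms form a ring of five atoms at the transition state.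

Where do these two structures sit along their paths? The transition state is early in both paths.

Before any energy, fix the convention: the level is ωB97M-V/def2-TZVP//B3LYP-D3(BJ)/def2-SVP in the gas phase, the energies are given in electronic energy and a barrier is counted from the separated molecules, unless something else is named. How high, then, do the two paths go, starting from the same pair of molecules? In the calculation, the barrier in electronic energy above the separated molecules at ωB97M-V/def2-TZVP//B3LYP-D3(BJ)/def2-SVP in the gas phase on path 1, 16.1 kcal/mol, and that on path 2, 15.5 kcal/mol, are about the same. What is the gap between them? The barrier in electronic energy above the separated molecules at ωB97M-V/def2-TZVP//B3LYP-D3(BJ)/def2-SVP in the gas phase of path 2 and that of path 1 lie 0.6 kcal/mol apart, which counts as about the same. And the verdict on the two paths? Path 2 and path 1 lie too close to name a winner.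

What about the two rings you drew? The reaction energy in electronic energy between the separate, relaxed molecules of the two sides at ωB97M-V/def2-TZVP//B3LYP-D3(BJ)/def2-SVP in the gas phase on path 1, -45.7 kcal/mol, and that on path 2, -45.2 kcal/mol, are about the same.

One further pair of numbers is there for you to set beside the barriers you have just seen. The barrier in electronic energy above the separated molecules at B3LYP-D3(BJ)/def2-SVP in the gas phase on path 1, 12.4 kcal/mol, and that on path 2, 11.8 kcal/mol, are about the same.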